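`C[CH:10](C#N)[CH:7](O)[N:4]=[CH2:12]` is where the first reaction starts, and `C[N:3]1[C:1](=O)[CH2:6]/[C:5]1=C\N` is where the second reaction starts. I read both off the drawings the way I read any substrate at my desk: what hangs on which atom, which bonds go, and what is new at the end.

The starting material of the first reaction is an open chain. At its centre stands C7, a carbon with four different neighbours: a hydroxyl group, the hydrogen H7, the nitrogen N4 and the carbon C10. N4 is an imine nitrogen, doubly bonded to the terminal methylene carbon C12. C10 carries a methyl group, a cyano group and one hydrogen of its own. Counting round the molecule gives eight bonds to hydrogen: two on C12, one on C7, one on the oxygen, one on C10 and three in the methyl group. The whole change reads `C[CH:10](C#N)[CH:7](O)[N:4]=[CH2:12]>>[H]/[O+]=[C-:7]\[N:4]=[CH2:12].C[CH2:10]C#N`. The bond C7-C10 breaks, the bond C7-H7 breaks, and the bond C10-H7 forms. That makes two bonds that break and one that forms. H7 leaves C7 and lands on the neighbouring carbon C10, and the link between these two carbons is cut. At the saddle point three of the five named atoms, C7, H7 and C10, make up a ring, and N4 and C12 stay outside it. What comes out is `C[CH2:10]C#N`, propanenitrile, in which C10 now holds two hydrogens, and `[H]/[O+]=[C-:7]\[N:4]=[CH2:12]`, a fragment that keeps the hydroxyl oxygen, C7, N4 and C12. In that fragment C7 has two neighbours, the oxygen and N4, and the drawing writes a negative formal charge on C7 and a positive one on the oxygen. A carbon with two neighbours and a formal charge was absent from the starting material.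

The starting material of the second reaction is a ring of four atoms. Going round it, there are the nitrogen N3, the carbonyl carbon C1, the methylene carbon C6 and the carbon C5, which closes back to N3. N3 bears a methyl group, and N3 with the carbonyl group at C1 is an amide inside the ring. C5 carries an exocyclic double bond to a carbon that holds one hydrogen and an amino group. Here too there are eight bonds to hydrogen: three in the methyl group, two on C6, one on the exocyclic carbon and two on the amino nitrogen. The change reads `C[N:3]1[C:1](=O)[CH2:6]/[C:5]1=C\N>>O=[C:1]=[CH2:6].C[N:3]=[C:5]=CN`. The bond C6-C5 breaks and the bond N3-C1 breaks, two opposite sides of the ring. The other two sides are kept: C6-C1 rises to a double bond, and N3-C5 rises to a double bond. Every hydrogen stays on the atom it started on. At the saddle point the reacting atoms N3, C1, C6 and C5 make up a ring of four atoms. The products are `O=[C:1]=[CH2:6]`, ketene, and `C[N:3]=[C:5]=CN`, in which C5 sits between two double bonds, one to N3 and one to the carbon with the amino group. Two units of cumulated double bonds are there at the end that were absent at the start, and the ring is gone.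

Side by side, each is the fragmentation of a single neutral molecule into two fragments. Both substrates contain nitrogen and oxygen, and both count eight bonds to hydrogen. Beyond these points the drawings part ways in many respects: an open chain against a ring, a cyano and a hydroxyl group against an amide and an amino-substituted double bond, a product drawn with formal charges against two products with cumulated double bonds. Reading the lists of bonds that change, one or more of the bonds that form or break in the first reaction end at a hydrogen atom, in the second reaction none does; both start from one molecule and end as more than one.

All barriers here stand at ωB97M-V/def2-TZVP on geometries from B3LYP-D3(BJ)/def2-SVP in the gas phase; each barrier is counted from the minimum at the reactant end of the path. Zero-point and thermal terms come from a frequency calculation at B3LYP-D3(BJ)/def2-SVP, at 298.15 K. The barrier of the first reaction, kind by kind, in kcal/mol: 75.4 (electronic energy), 69.9 (with zero-point energy), 70.4 (enthalpy), 69.3 (free energy, harmonic, 1 atm), 69.3 (free energy, low modes after Grimme, 1 M). The barrier of the second reaction, kind by kind, in kcal/mol: 77.3 (electronic energy), 74.0 (with zero-point energy), 74.3 (enthalpy), 73.5 (free energy, harmonic, 1 atm), 73.7 (free energy, low modes after Grimme, 1 M). Moving the standard state from 1 atm to 1 M leaves both free-energy barriers as they are: in each reaction one species goes in and one saddle point comes out. Apart from the standard state, the last step moves the first reaction's barrier by 0.0 and the second's by +0.2 kcal/mol: the low modes' treatment after Grimme.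

H7 travels from the carbon C7 to the carbon C10, and the first reaction's zero-point step, -5.5 kcal/mol, lies below the first tenth of the 830 reactions from one molecule, where a hydrogen goes from carbon to carbon: median -3.7, first and last tenth -5.2 and -2.7 kcal/mol. For the ring of N3, C1, C6 and C5, where every hydrogen keeps its place, -3.3 kcal/mol is the second reaction's zero-point step; the 2,894 reactions from one molecule with no hydrogen among the atoms whose bonds form or break, whose changing bonds close a ring of four, have a median of -1.9, with the first tenth at -3.3 and the last at -0.8 kcal/mol: it lies just at the first. With the hydrogen shift next to the ring opening, the calculation finds that adding zero-point energy moves the first reaction's barrier by -5.5 and the second reaction's by -3.3 kcal/mol: the first reaction's step is the lower by 2.2 kcal/mol. Bonds to hydrogen can be counted off each drawing, and the bond C7-H7 breaks: the first reaction has eight modes above 2,500 cm-1 in the reactant and seven at the saddle point; the second has eight and eight; in both the first count equals the number of bonds to hydrogen atoms. Dividing each substrate's bonds into those to hydrogen and the rest, of the two zero-point steps the modes above 2,500 cm-1 give -4.9 in the first reaction and +0.3 kcal/mol in the second, 5.2 kcal/mol apart, the lower in the first reaction; all other modes together give -0.6 in the first and -3.6 kcal/mol in the second. Among pairs in which one reaction moves a hydrogen and the other leaves its hydrogens where they are, the zero-point step is the lower where a hydrogen is among the atoms whose bonds form or break, as in 78 of 100 pairs of this kind. The modes above 2,500 cm-1 are the stretches of the bonds to hydrogen; in the first reaction the hydrogen whose bond breaks has no such stretch at the saddle point, and that stretch's zero-point energy comes off the barrier. Put the chain cleavage next to the ring cleavage, and in electronic energy the second reaction's barrier is the higher by 1.9 kcal/mol, in free energy (low modes after Grimme, 1 M) by 4.4 kcal/mol: the gap has grown by 2.5 kcal/mol.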